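`C[c:6]1[cH:9][cH:1]c(=O)o[cH:2]1.Br[C:3]#[CH:4]>>C[C:6]1=[CH:9][C@H:1]2C(=O)O[C@@H:2]1[C:3](Br)=[CH:4]2`

`C[c:6]1[cH:9][cH:1]c(=O)o[cH:2]1.CC(C)(C)[C:3]#[CH:4]>>CC(C)(C)[C:3]1=[CH:4][C@@H:1]2C(=O)O[C@H:2]1[C:6](C)=[CH:9]2`

Each of the two reactions drawn here, read from left to right, is a Diels-Alder reaction of a 2-pyrone with an alkyne.

Both the bromo member and the tert-butyl member start from one and the same pyrone, a six-membered ring of five carbons and one oxygen, with a carbonyl group beside that oxygen and a methyl group on C6. Within the ring, C2 is bonded to the ring oxygen and to C6, C1 is bonded to the carbonyl carbon and to C9, and C9 links C1 to C6. The partner in each reaction is a terminal alkyne, with a hydrogen on C4 and the varied group on C3. In both reactions two bonds form, C1-C4 and C2-C3, and none breaks as drawn. C9-C6 is a double bond in the products, C1-C9 and C6-C2 are single bonds there, and C4-C3, a triple bond in the alkyne, is a double bond. The one group that is changed sits directly on C3, an atom that gains a bond: a bromine atom in the bromo member, a tert-butyl group in the tert-butyl member. Each product is a bridged bicyclic lactone: C1 and C2 are the bridgeheads, joined by three two-atom bridges, namely the ester unit, C9-C6 carrying the methyl group, and C4-C3 carrying the changed group.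

The energies in both media rest on the geometries optimised in the gas phase; electronic energy and the level B3LYP-D3(BJ)/def2-SVP apply to every barrier here; which barrier is the lower is said only for gaps over 1.0 kcal/mol; for either member a barrier is the height above the separated molecules. In the gas phase the calculation gives 17.9 kcal/mol for the bromo member and 19.7 kcal/mol for the tert-butyl member; the bromo member's is the lower by 1.8 kcal/mol. The bromo member's barrier stands at 18.4 kcal/mol and the tert-butyl member's at 20.2 kcal/mol in a conductor-like polarizable continuum model of toluene: the bromo member has the lower barrier, by 1.8 kcal/mol. The change from the gas phase to the conductor-like model of toluene moves the bromo member's barrier by +0.5 kcal/mol and the tert-butyl member's by +0.5 kcal/mol; the gap, the tert-butyl member's barrier less the bromo member's, stays at +1.8 kcal/mol: unchanged to the tenth. Across 533 counted pairs of 315 reactions in this class, a barrier's move has a median size of 0.7 kcal/mol, a gap's move one of 0.2 kcal/mol, and eight of ten gaps move by no more than 0.5 kcal/mol; 344 of the pairs have a gap that is called in the gas phase: in the conductor-like model of toluene the order is kept in 320 of these, turned round in none and too close to call in 24; this pair is one of those counted. With a further pair of the class in view, the gap in the gas phase carries over to the conductor-like model of toluene as it is, within 0.5 kcal/mol in eight cases of ten; a single barrier is another matter: its median move, 0.7 kcal/mol, is at least twice the gap's, 0.2 kcal/mol; what is counted is what the change of medium does to a pair's gap, not the error of the continuum model. For this pair the gap's move is 0.0 kcal/mol: within the 0.5 kcal/mol that covers eight cases of ten; the order of the two holds, with the bromo member the lower in the gas phase as in the conductor-like model of toluene.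

How often such an estimate holds was counted on some computed cases of the class; for further cases it may hold less often.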